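A: The bonds to account for stand in this drawing: `c1c(-[c:6]2[n:3][n:11][c:9](C)[n:5][n:1]2)ccc(C(NCCCNc2ncc3ncnc(c3c2)NC2CCCCC2)=O)c1.C1[CH:10]=[CH:2]C1>>c1cc(ccc1C(=O)NCCCNc1ncc2c(c(ncn2)NC2CCCCC2)c1)[C@:6]12[N:3]=[N:11][C@:9](C)([C@@H:2]3[C@H:10]1CC3)[N:5]=[N:1]2`. C6-C10 and C9-C2 are the new bonds. C10-C2 drops to a single bond, and N5-N1 and N3-N11 each rise to a double bond. C9-N5, C9-N11, N1-C6 and C6-N3 each drop to a single bond.

B: What kind of step do we have?

A: As drawn, the step is a cycloaddition of an alkene to a tetrazine, as far as the bicycle that still holds nitrogen.

B: Which groups sit on the reacting atoms?

A: C9 carries a methyl group. C6 carries a benzene ring, and that ring bears the amide group with its chain. C2 and C10 each carry one hydrogen. The substrate holds a six-membered ring of four nitrogens and two carbons, and the cyclobutene is a four-membered ring. In the product C6 and C9 are joined through C10 and C2, and the two nitrogen pairs stay in the bicycle.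

B: C9 and C6 bear different groups. Which of the new bonds is shorter at the transition state?

A: In the optimised structure, C9-C2 in the transition state, 2.11 Å, is shorter than C6-C10, 2.20 Å. The product side has C6-C10 of length 1.55 Å at the product end of the path and C9-C2 at 1.54 Å at the path's end.

B: How do the bonds of the two rings look in the transition state?

A: Here GFN2-xTB yielded both the charges and the Wiberg bond orders. The new bonds have a bond order of 0.26 for C6-C10 in the transition structure and a bond order of 0.31 for C9-C2. The bond between the two alkene carbons has a bond order of 1.53 for C10-C2. The two nitrogen pairs have a bond order of 1.52 for N5-N1 and a bond order of 1.56 for N3-N11.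

B: What of the carbon-nitrogen bonds on each side of the ring?

A: Around C9 we find a bond order of 1.24 for C9-N5 and a bond order of 1.22 for C9-N11. Around C6 we find a bond order of 1.24 for N1-C6 and a bond order of 1.23 for C6-N3.

B: In which direction does charge move between the two partners?

A: The cyclobutene has given up electron density at the transition state, and the substrate has taken up electron density at the saddle point.

B: Now the energy. How high is the step?

A: Geometries and energies were computed with the neural network potential OrbMol v2. The potential aims to copy ωB97M-V/def2-TZVPD. Geometries and energies both carry a correction from a small network taught on similar steps at the potential's target DFT level. Throughout, counting starts at the complex of the two partners, in gas-phase electronic energy. The calculation returns a 16.1 kcal/mol barrier. The barrier starts from a single conformer and arrangement of the partners, and a lower one is not ruled out.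

B: And the balance between the two sides of the step?

A: For the whole step the computed figure is a -23.5 kcal/mol reaction energy, between the minima at either end.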